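`C[S@@+:2]([CH2-:4])[CH2:7][CH:5](C1CC1)C1CC1`

Which of the bonds H5-C4, H5-C5 and C7-S2 are made, and which are broken, in `C[S@@+:2]([CH2-:4])[CH2:7][CH:5](C1CC1)C1CC1>>C[S:2][CH3:4].C1CC1[C:5](C1CC1)=[CH2:7]`?

The step drawn here, read from left to right, is an alpha',beta elimination of a free sulfonium ylide over five centres, the ylide carbon taking the beta hydrogen, giving an alkene and a sulfide.

H5-C4 is the new bond on the product side. H5-C5 and C7-S2 are the two bonds that are lost. In the reactant, the five centres lie along one chain: H5 on C5, C5 on C7, C7 on S2 and S2 on C4.

What is the one molecule on the left? It is the ylide `[CH2-:4][S@+:2](C)[CH2:7][CH:5](C1CC1)C1CC1`, neutral overall, with two formal charges on neighbouring atoms: plus on S2 and minus on C4. C4 is a methylene carbon that carries the negative charge, and C7 is a methylene carbon between S2 and C5.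

What else sits at the reacting atoms? S2 carries a methyl group and is drawn with a defined configuration. C5 carries two cyclopropyl rings beside H5.

What are the two molecules on the right? The sulfide `C[S:2][CH3:4]` has S2 uncharged, and its stereo mark is gone. C4, now bearing the former H5, has become the second methyl group on that sulfur. In the alkene `[CH2:7]=[C:5](C1CC1)C1CC1`, C5-C7 rises to a double bond, and C7 is the methylene end of it.

The class is one in which one molecule becomes two; for both reaction energies the reactant side's energy is taken off the product side's: a difference between the separate, relaxed molecules of the two sides; the geometries, the harmonic frequencies and the energies all come from one level, B3LYP-D3(BJ)/def2-SVP in the gas phase; 298.15 K, every species an ideal gas at 1 atm. In electronic energy the reaction energy is -32.2 kcal/mol, in free energy -45.1 kcal/mol: this step's correction comes to -12.9 kcal/mol. By itself the entropy term is -12.0 kcal/mol: each of the two products has translation and rotation of its own, where the one reactant had a single share; zero-point energy and thermal enthalpy make up the other -0.9 kcal/mol of the correction. For the 8,144 computed steps of whatever class in which one molecule becomes two, the largest with 24 non-hydrogen atoms, the median correction is -15.1 kcal/mol, four in five from -17.1 kcal/mol to -13.3 kcal/mol; for a similar step of a class not counted here: take 15.1 kcal/mol off its electronic reaction energy; margin 2.0 kcal/mol. That margin comes from the steps counted, most of which lose a small molecule, and does not hold for every class: many steps that split a molecule take off about 18 kcal/mol. -12.9 kcal/mol is the median correction of 50 counted steps of this one class; four in five of them lie from -13.6 kcal/mol to -11.8 kcal/mol; the step told here stands inside that range. With the class known, take 12.9 kcal/mol off a further step's electronic reaction energy to get the one in free energy, with a margin of 1.1 kcal/mol, as far as that range reaches from the median; both margins are on the correction between the two kinds of energy, neither on the level's own error. For this step the coarser estimate is -47.3 kcal/mol, the computed value -45.1 kcal/mol: 2.2 kcal/mol away, outside the coarser rule's margin of 2.0 kcal/mol. The class's rule on this step: -32.2 kcal/mol less 12.9 kcal/mol gives -45.1 kcal/mol, which is the computed value to the tenth; on this step the class's rule is the closer of the two.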